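Start with what sits next to the metal in this cobalt complex: `[CoH:1]<-1(<-[C-]#[O+])(<-[C-:2]#[O+])(<-[CH:5](c2s/c(=N\S(=O)(=O)c3cccc(c3)[N+](=O)[O-])n(C)c2C)=[CH2:3]1)<-[P:4](c1ccccc1)(c1ccccc1)c1ccccc1>>[Co:1]([CH2:3][CH2:5]c1s/c(n(C)c1C)=N\S(=O)(=O)c1cc(ccc1)[N+]([O-])=O)(<-[C-:2]#[O+])(<-[C-]#[O+])<-[P:4](c1ccccc1)(c1ccccc1)c1ccccc1`. The ligands on Co1 at the start include triphenylphosphine and two carbon monoxide ligands. Beside them, Co1 carries H1 and holds the alkene C5-C3 side-on. C5 bears a methylated five-membered ring of sulfur, nitrogen and carbon, and that ring carries a nitrophenyl sulfonyl imine. What kind of step is this? The step is a hydride shift from cobalt to the inner carbon of a bound alkene. Which atoms take part? C5-H1 forms while Co1-H1 and Co1-C5 turn into an agostic contact. In the end drawing, C3 sits on Co1 as a methylene group, joined to C5, and C5 carries the former H1 and the ring. Where do the numbers below come from? Energies and geometries rest on OrbMol v2, which is a neural network potential; OrbMol v2 imitates ωB97M-V/def2-TZVPD, and a small network trained at this level on like steps corrected both geometries and energies.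

The drawing leaves several questions open. How does the alkene lie at the start? At the start the alkene is already lined up with the bond from Co1 to H1. Where does the phosphine stand? On Co1, P4 starts opposite H1, and at the end it still stands opposite H1. What holds H1 at the end of the step? At the end H1 and C5 are held by Co1 in an agostic contact that is not drawn. Which spin state applies? The complex was treated as a singlet throughout. How many ligand arrangements enter the story? One arrangement of the ligands was computed.

Now let the shape speak, and take the moving hydrogen first. At the saddle point C5-H1 is 1.58 Å, in the second minimum 1.25 Å. Co1-H1 is 1.48 Å in the first minimum, 1.50 Å at the saddle point and 1.61 Å in the second minimum. What does the metal do with the inner carbon? Co1-C5 stands at 2.13 Å in the transition structure, against 2.23 Å in the first minimum and 2.14 Å in the second minimum. And with the outer carbon? At the saddle point Co1-C3 is 2.04 Å, in the second minimum 1.96 Å. How does the alkene itself respond? In the first minimum C5-C3 is 1.37 Å, at the saddle point 1.41 Å, in the second minimum 1.48 Å. What of the ligands that stay on the metal throughout? Co1-P4 passes from 2.20 Å in the first minimum to 2.17 Å at the saddle point and to 2.15 Å in the second minimum. In the first minimum Co1-C2 is 1.76 Å, at the saddle point 1.80 Å, in the second minimum 1.82 Å. What angle does the hydrogen make on its way across? The angle Co1-H1-C5 is 87° in the transition state.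

Now turn to the energies. Barriers are counted from the first minimum, in gas-phase electronic energy. The path crosses a saddle point 5.4 kcal/mol above the start. One initial conformer stands behind the barrier. Where does the step end up? The second minimum sits 3.2 kcal/mol above the first. How firm are these energies? In one direction, forward or back, the barrier is near the error of the method. Electronic energies hold no zero-point energy, and a hydrogen moves in this step. What lies outside this step? The remaining steps of the cycle were not computed. No other reactive group of the molecule was examined. Which carbon ends on cobalt was set by the drawing and not found by the calculation.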